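I begin with the drawing: `C[S:9][O:1][C@H:4](C)[C:3]#[C:2]c1cccnc1>>C[S@@:9](=[O:1])[C:2](c1cccnc1)=[C:3]=[CH:4]C`. On the left, S9 carries a methyl group and is bonded to O1. O1 is bonded to C4. C4 carries a methyl group and a hydrogen, and its third neighbour is C3. C3 is joined to C2 by a triple bond, and C2 carries the pyridine ring.

Now I compare the two sides. On the right, S9 is bonded to C2, and O1 has lost its link to C4. So C2-S9 forms and C4-O1 breaks. I keep going along the chain. O1-S9 rises to a double bond, and C3-C4 rises to a double bond. C2-C3 is drawn triple on the left and double on the right. The methyl group on S9 and the pyridine ring on C2 stay where they are.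

As drawn, from left to right, this step is a [2,3]-sigmatropic rearrangement of a propargylic sulfenate to an allenyl sulfoxide.

That settles the bonds. At the saddle point, the reacting atoms S9, O1, C4, C3 and C2 form a ring of five atoms. Next I need energies. Unless something else is named, an energy here is an electronic energy at B3LYP-D3(BJ)/def2-SVP in the gas phase and a barrier is counted from the reactant at its lowest located minimum. The saddle point and the minima on both sides were optimised at B3LYP-D3(BJ)/def2-SVP, and every other level here is a single point on those geometries.

Two questions are open. How far does the barrier differ from level to level? And what sign does the reaction energy take at each level?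

I take the shifts one at a time, starting with the level whose name stands closest to the geometry's own.

From B3LYP-D3(BJ)/def2-SVP to B3LYP/6-31G(d)//B3LYP-D3(BJ)/def2-SVP the barrier, counted from the reactant at its lowest located minimum, rises by 1.5 kcal/mol; both barriers are in electronic energy in the gas phase.

Now I switch to another functional and keep the basis set of the geometry's level.

From B3LYP-D3(BJ)/def2-SVP to PBE0-D3(BJ)/def2-SVP//B3LYP-D3(BJ)/def2-SVP the barrier, counted from the reactant at its lowest located minimum, moves by 0.8 kcal/mol: the two values count as about the same; both barriers are in electronic energy in the gas phase.

I hold that functional and change the basis set.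

From B3LYP-D3(BJ)/def2-SVP to PBE0-D3(BJ)/def2-TZVP//B3LYP-D3(BJ)/def2-SVP the barrier, counted from the reactant at its lowest located minimum, falls by 4.3 kcal/mol; both barriers are in electronic energy in the gas phase.

One level remains, with a third functional on that same basis set.

From B3LYP-D3(BJ)/def2-SVP to ωB97X-D/def2-TZVP//B3LYP-D3(BJ)/def2-SVP the barrier, counted from the reactant at its lowest located minimum, rises by 1.3 kcal/mol; both barriers are in electronic energy in the gas phase.

With the shifts done, I write down the barriers themselves, the geometry's own level in front: one set of structures, the saddle point and the minima on both sides as optimised at B3LYP-D3(BJ)/def2-SVP, gives a barrier in electronic energy above the reactant at its lowest located minimum in the gas phase of 20.2 kcal/mol at B3LYP-D3(BJ)/def2-SVP, 21.7 kcal/mol at B3LYP/6-31G(d), 21.0 kcal/mol at PBE0-D3(BJ)/def2-SVP, 15.9 kcal/mol at PBE0-D3(BJ)/def2-TZVP and 21.5 kcal/mol at ωB97X-D/def2-TZVP.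

Now the reaction energies, in the same order of levels. I start from the geometry's own level, where the step from left to right carries a reaction energy of 8.1 kcal/mol between the reactant and the product, each at its lowest located minimum, in electronic energy at B3LYP-D3(BJ)/def2-SVP in the gas phase. Beside it I put a reaction energy of 7.4 kcal/mol between the reactant and the product, each at its lowest located minimum, in electronic energy at B3LYP/6-31G(d)//B3LYP-D3(BJ)/def2-SVP in the gas phase. The next functional brings a reaction energy of 6.6 kcal/mol between the reactant and the product, each at its lowest located minimum, in electronic energy at PBE0-D3(BJ)/def2-SVP//B3LYP-D3(BJ)/def2-SVP in the gas phase. Changing its basis set brings a reaction energy of -5.8 kcal/mol between the reactant and the product, each at its lowest located minimum, in electronic energy at PBE0-D3(BJ)/def2-TZVP//B3LYP-D3(BJ)/def2-SVP in the gas phase. The third functional closes my list with a reaction energy of -2.8 kcal/mol between the reactant and the product, each at its lowest located minimum, in electronic energy at ωB97X-D/def2-TZVP//B3LYP-D3(BJ)/def2-SVP in the gas phase.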